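The step to be worked out is `O[C@@H]1CO[C@@H:3]1[CH3:7]>>O[C@@H]1CO[C:3]1=[CH2:7].[H][H]`. How high is the barrier above the reactant, and which of the two breaking bonds to hydrogen, C7-H7 or C3-H3, is further along at the transition state? The convention for the answer is this.

The data set of Grambow, Pattanaik and Green reports no path followed down from this saddle point; it checked that the motion of the imaginary mode fits the bonds that change. The saddle point and the energies at B97-D3/def2-mSVP are the set's: enthalpies in the gas phase, each side as the set optimised it, the molecules of a side together as one complex. Ours, at B3LYP-D3(BJ)/def2-SVP on the set's geometries, are the bond orders (Wiberg, IAO basis), the IAO charges and any energy named at that level.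

Which bonds change? In the reactant `[CH3:7][C@H:3]1OC[C@H]1O`, C3 is a carbon of the four-membered ring, bonded to the ring oxygen, to H3 and to the methyl carbon C7, which carries H7. C3-H3 breaks and C7-H7 breaks. H7-H3 forms. C7-C3 rises to a double bond in `C=C1OC[C@H]1O`. The ring itself and the carbon bearing the hydroxyl group are drawn the same on both sides.

What kind of transition state is this? The four reacting atoms, C3, C7, H7 and H3, make up a ring of four atoms.

How high should the barrier be? The forecaster reasoned that two strong bonds to hydrogen are given up for one bond between the hydrogens and one pi bond, and it reasoned that the square arrangement of four electrons is disfavoured by orbital symmetry. The ring oxygen was expected to help by stabilising positive character on C3, so the forecaster expected a barrier somewhat under that of a plain alkane.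

The calculation gives a barrier of 93.8 kcal/mol above the reactant. On the barrier: the blind forecast of 112.0 kcal/mol for the barrier came out 18.2 kcal/mol too high. For the step as a whole the calculation gives a reaction energy of 22.8 kcal/mol. For the back reaction it gives a reverse barrier above the products' complex that comes to 71.0 kcal/mol.

How stretched are the two breaking bonds? The forecaster thought that the oxygen makes C3 the better giver of a hydride-like H3, so it expected C3-H3 to be slightly less stretched than C7-H7.

The reactant shows C7-H7 at 1.10 Å in the reactant and C3-H3 at 1.10 Å. On the methyl side: the blind forecast of 1.54 Å for C7-H7 at the transition state came out 0.07 Å too short, which counts as a hit. On the ring side: the forecast of 1.48 Å for C3-H3 came out 0.01 Å too short, which counts as a hit.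

How far has each bond come in bond order? On the two breaking bonds: C7-H7 has made 54% of its change in bond order, and C3-H3 has made 52% of its change in bond order. On the forming bond: H7-H3 has made 43% of its change in bond order. The calculation also gives C7-C3 with a bond order of 1.41.

In short: a barrier of 93.8 kcal/mol above the reactant at B97-D3/def2-mSVP; C7-H7 and C3-H3 equally far along at the transition state.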